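`CC(C)(C)[N@@H+:5]([O-:2])[C:9](N)=O`

In the reactant, N5 carries four substituents: a tert-butyl group, a hydrogen atom, the oxygen atom O2 and the carbonyl carbon C9. N5 is drawn with a plus sign and O2 with a minus sign, and O2 has N5 as its sole bond partner. C9 belongs to a carbamoyl group: besides N5, it holds a doubly bonded oxygen atom and an amino group. O2 and C9 are both attached to N5, so a single atom separates them. Neither side of the step contains a ring.

The step as drawn is `CC(C)(C)[N@@H+:5]([O-:2])[C:9](N)=O>>CC(C)(C)[NH:5][O:2][C:9](N)=O`. Comparing the two sides shows that C9-O2 forms and N5-C9 breaks, so the carbamoyl group passes from nitrogen to oxygen. On the product side, N5 keeps its tert-butyl group and its hydrogen atom and has three substituents. O2 now has two bond partners, N5 and C9, and the plus and minus signs are gone. C9 keeps its doubly bonded oxygen atom and its amino group, so the carbamoyl group is drawn alike on both sides.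

Three questions are open. How high is the barrier to this shift? Where along the path does the transition state lie? Do the two bonds change together or one after the other?

For the numbers that answer them, energies are given in electronic energy at B3LYP-D3(BJ)/def2-SVP in the gas phase, unless something else is named, and a barrier is counted from the minimum at the reactant end of the path. In addition, by bond order is meant the Wiberg bond order in the IAO basis, by charge the IAO charge.

The saddle point of the shift is the place to begin. The transition state lies at 15% of the stretch of the path in which the bonds change, and judged by how far the bond changes have come, the transition state is early. For the height of this saddle point, the calculation finds a barrier in electronic energy above the minimum at the reactant end of the path at B3LYP-D3(BJ)/def2-SVP in the gas phase that comes to 24.0 kcal/mol, and beside it stands a barrier in electronic energy above the minimum at the reactant end of the path at ωB97M-V/def2-TZVP//B3LYP-D3(BJ)/def2-SVP in the gas phase that comes to 21.5 kcal/mol.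

The two bonds at C9 come next, still at the saddle point. At the transition state, C9-O2 is further along than N5-C9. And over the stretch as a whole? C9-O2 reaches half of its change at 19% of the stretch of the path in which the bonds change, and N5-C9 reaches half of its change at 29% of that stretch.

To see the atoms themselves, the two distances at C9 are the thing to look at, each with its bond order. At 24% of the stretch of the path in which the bonds change the electronic energy at B3LYP-D3(BJ)/def2-SVP in the gas phase is 22.1 kcal/mol above the minimum at the reactant end of the path, with C9-O2 at 1.56 Å (bond order 0.65), N5-C9 at 1.64 Å (0.50).

The eye then goes to the contact between N5 and C9, and to the new link at O2. At 75% of that stretch the energy is -4.3 kcal/mol, with C9-O2 at 1.40 Å (bond order 0.90), N5-C9 at 2.17 Å (0.03). At 75% of that stretch the path is not yet at its end: the energy there lies 15.6 kcal/mol above the minimum at the product end of the path. The step as a whole has a reaction energy in electronic energy between the minima at the two ends of the path at B3LYP-D3(BJ)/def2-SVP in the gas phase that comes to -19.9 kcal/mol.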